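`C[Si](C)(C)O[C:9]1=[CH:6][C:5](=O)[C@H:1]1C>>C[Si](C)(C)O/[C:9](=[CH:1]\C)[CH:6]=[C:5]=O` has one bond to break, C5-C1, and no new link to make between atoms that start apart. The starting material is a ketone built on a four-membered ring of carbon atoms, with one carbon-carbon double bond in the ring. In that ring, C5 is the carbonyl carbon, C6 bears one hydrogen and is joined by the double bond to C9, and C1 sits between C9 and C5. C9 carries a trimethylsilyloxy group through its oxygen. C1 carries a methyl group and one hydrogen, and it is a stereocentre as drawn. The step opens the ring: C5-C1 breaks, C9-C1 rises to a double bond, C6-C9 drops to a single bond and C5-C6 rises to a double bond. The product is an open chain in which C5 ends in two double bonds side by side, one to C6 and one to its oxygen, and C1 is now a doubly bonded carbon bearing the methyl group and its hydrogen. This reaction's class has a card (a summary in numbers, counted over reactions of one class), which rests on 41 reactions of our own computing; each is, as drawn, an electrocyclic ring opening of a cyclobutenone to a vinylketene; they all start from a 4-methylcyclobutenone with a group at position 3; of each the card counts the path that forms the new stereogenic double bond in the (Z) form. Energies are electronic energies at ωB97M-V/def2-TZVP//B3LYP-D3(BJ)/def2-SVP in the gas phase; a barrier counts from the minimum at the reactant end of the path. The barriers on the card centre on a median of 27.9 kcal/mol and, for eight of ten, stay between 27.0 kcal/mol and 31.3 kcal/mol. With each member left out in turn, the median of the others misses its barrier by 1.0 kcal/mol on the mean and comes within two kcal/mol for 83% of them. For this reaction, left out of the count, the card says 27.9 kcal/mol. This reaction's own calculation finds a barrier of 27.0 kcal/mol. That lies at the lower edge of the span of the card's middle eight tenths, within 0.1 kcal/mol of that end. The estimate came out 0.9 kcal/mol too high, a miss about as large as the card's mean error of 1.0 kcal/mol. At the saddle point, in eight of ten of the card's reactions C5-C1 measures between 2.08 Å and 2.12 Å; the card's estimate is 2.09 Å, the calculated length 2.12 Å.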